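Which bonds, by their atom labels, have to be made and broken in this step: `c1coc([C:1](CCC/[CH:5]=[CH:4]/[CH:3]=[CH2:7])=[CH2:6])c1>>c1coc([C@@:1]23CCC[C@H:5]2[CH:4]=[CH:3][CH2:7][CH2:6]3)c1`?

The step drawn here, read from left to right, is an intramolecular Diels-Alder reaction.

Two bonds form, C7-C6 and C5-C1. None of the reactant's bonds breaks outright; the change among them lies in their drawn order. C6-C1, C7-C3 and C4-C5 each drop to a single bond, and C3-C4 rises to a double bond. Look at the reactant next. It is an open chain with a furan ring at one end, attached through the ring carbon beside the oxygen. That ring carbon is bonded to C1, which also carries a methylene end, C6, through its double bond, and a tether of three methylene groups. The tether runs to C5, and the diene C5, C4, C3, C7 ends in the methylene carbon C7. C5 carries one hydrogen. The product is a fused bicycle. A six-membered ring holds C1, C5, C4, C3, C7 and C6, with its one double bond at C3-C4. A five-membered ring holds C1, C5 and the three tether carbons, and the two rings share C5-C1. C1 now has four carbon neighbours and no hydrogen, with the furan ring on it, and C6 and C7 are methylene groups inside the six-membered ring.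

Reaction energies are differences between the reactant and the product, each at its lowest located minimum; electronic energies in the gas phase are used throughout; one set of geometries, optimised at B3LYP-D3(BJ)/def2-SVP, serves both levels. This step's reaction energy reads -20.4 kcal/mol at B3LYP/def2-SVP and -24.9 kcal/mol at B3LYP-D3(BJ)/def2-SVP, a shift of -4.5 kcal/mol. For this class (360 counted steps), the median shift is -5.7 kcal/mol and eight of ten fall between -7.7 kcal/mol and -2.5 kcal/mol; this step, one of those counted, lies inside that span. On a further step of the class, its reaction energy at B3LYP/def2-SVP less 5.7 kcal/mol stands for the one at B3LYP-D3(BJ)/def2-SVP, give or take 3.2 kcal/mol, that span's farthest reach from its median; what the margin covers is the shift's spread among the counted steps, not the error of either level. Worked on this step, -20.4 kcal/mol less 5.7 kcal/mol makes -26.1 kcal/mol, against -24.9 kcal/mol at B3LYP-D3(BJ)/def2-SVP; the difference, 1.2 kcal/mol, is inside the margin.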